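`COC(=O)[C:7](S(C)(=O)=O)=[N+:1]=[N-:2].FC(F)(F)C[C:6]#[CH:3]`

Five atoms make up the ring in which the bonds change: C7, N1 and N2 of `COC(=O)[C:7](S(C)(=O)=O)=[N+:1]=[N-:2]`, and C3 and C6 of `FC(F)(F)C[C:6]#[CH:3]`. C7 carries the ester group and the methylsulfonyl group, and N2 is the terminal nitrogen of the diazo unit. C3 is the alkyne carbon that carries hydrogen, and C6 is the alkyne carbon that carries the trifluoroethyl group.

Which alkyne carbon goes to which end of the diazo unit? The answer makes a fork. On the substituted carbon at nitrogen path, C7-C3 and N2-C6 form: `COC(=O)[C:7](S(C)(=O)=O)=[N+:1]=[N-:2].FC(F)(F)C[C:6]#[CH:3]>>COC(=O)[C@@:7]1(S(C)(=O)=O)[N:1]=[N:2][C:6](CC(F)(F)F)=[CH:3]1`. On the substituted carbon at carbon path, C7-C6 and N2-C3 form: `COC(=O)[C:7](S(C)(=O)=O)=[N+:1]=[N-:2].FC(F)(F)C[C:6]#[CH:3]>>COC(=O)[C@:7]1(S(C)(=O)=O)[N:1]=[N:2][CH:3]=[C:6]1CC(F)(F)F`. In both products C7-N1 drops to a single bond, and the triple bond between C3 and C6 is drawn as a double bond. The two products differ in the place of the trifluoroethyl group: it stands on the ring carbon joined to N2 in one, and on the ring carbon joined to C7 in the other.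

Three questions are open. How far have the new bonds come at each transition state? How high is each barrier? What sets the two transition states apart?

Take the new bonds of the substituted carbon at nitrogen path. Here by bond order is meant the Wiberg bond order in the IAO basis, at B3LYP-D3(BJ)/def2-SVP. C7-C3 has made 31% of its change in bond order at the transition state of the substituted carbon at nitrogen path, and N2-C6 has made 25% of its change in bond order. For this pair of bonds, on average the two forming bonds stand at 28% of their change in bond order.

The rival transition state has C7-C6 and N2-C3 as its new bonds. C7-C6 has made 28% of its change in bond order at the transition state of the substituted carbon at carbon path, and N2-C3 has made 30% of its change in bond order. For this pair, on average the two forming bonds stand at 29% of their change in bond order.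

With both transition states in view, the next question is the height of their barriers. The level is ωB97M-V/def2-TZVP//B3LYP-D3(BJ)/def2-SVP in the gas phase and the energies are given in electronic energy, unless something else is named; a barrier is counted from the separated molecules. Each path is measured against the same pair of starting molecules, `COC(=O)C(=[N+]=[N-])S(C)(=O)=O` and `C#CCC(F)(F)F`. From the substituted carbon at nitrogen path to the substituted carbon at carbon path the barrier in electronic energy above the separated molecules at ωB97M-V/def2-TZVP//B3LYP-D3(BJ)/def2-SVP in the gas phase goes down by 1.5 kcal/mol, from 20.3 kcal/mol to 18.8 kcal/mol.

Which path does the calculation put ahead on these barriers? The substituted carbon at carbon path is favoured over the substituted carbon at nitrogen path, of the paths computed.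

Now the transition states themselves, one question at a time. Do they differ in how far the two new bonds have come? The mean share of their change in bond order that the two forming bonds have made at the transition state of the substituted carbon at nitrogen path, 28%, and that at the transition state of the substituted carbon at carbon path, 29%, are about the same.

Where do they stand on the way from the starting molecules to the products? The transition state is early in both paths.

How evenly do the two new bonds advance on each path? The synchronicity at the transition state of the substituted carbon at nitrogen path, 0.90, is smaller than that at the transition state of the substituted carbon at carbon path, 0.97. Within the substituted carbon at carbon path, the two new bonds can also be compared directly, and at the transition state of the substituted carbon at carbon path, N2-C3 and C7-C6 are about equally far along.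

Do the two ring products differ in their energy? The reaction energy in electronic energy between the separate, relaxed molecules of the two sides at ωB97M-V/def2-TZVP//B3LYP-D3(BJ)/def2-SVP in the gas phase on the substituted carbon at nitrogen path, -48.9 kcal/mol, and that on the substituted carbon at carbon path, -49.1 kcal/mol, are about the same.

The last question concerns the two barriers at the level of the optimised structures. The barrier in electronic energy above the separated molecules at B3LYP-D3(BJ)/def2-SVP in the gas phase on the substituted carbon at nitrogen path, 14.7 kcal/mol, is higher than that on the substituted carbon at carbon path, 11.1 kcal/mol.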